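`CC(C)/[CH:2]=[S+:5]/[O-:6].CC(C)O[CH:4]=[CH2:8]>>CC(C)O[C@H:4]1[C@H:2](C(C)C)[S:5][O:6][CH2:8]1`

`CC(C)/[CH:2]=[S+:5]/[O-:6].CN(C)C(=O)[CH:4]=[CH2:8]>>CC(C)[C@@H:2]1[S:5][O:6][CH2:8][C@H:4]1C(=O)N(C)C`

Read from left to right, both reactions drawn here are of one class: each is a 1,3-dipolar cycloaddition of a sulfine (a thiocarbonyl oxide) to an alkene.

The single change between the two structures is the group on C4: the isopropoxy member has an isopropoxy group there, attached through its oxygen, and the dimethylcarbamoyl member has a dimethylcarbamoyl group, attached through its carbonyl carbon. C4 is one end of the alkene and a reacting atom, and it gains a bond in the cycloaddition; the changed group therefore sits directly on an atom that gains a bond. The other alkene end, C8, is a methylene end in both members. The sulfine is the same molecule in both: C2 carries an isopropyl group and a hydrogen and is doubly bonded to S5, which has a positive formal charge and is attached to O6, which has a negative one. Two bonds form in each member, C2-C4 and O6-C8. C2-S5 drops to a single bond, and so does C4-C8. Each product is a saturated five-membered ring, running C2, S5, O6, C8, C4, with no formal charges. Its isopropyl group stands on C2, and the changed group stands on the neighbouring ring atom C4.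

The kind of energy and the medium stay the same throughout: electronic energy, in the gas phase; gaps of 1.0 kcal/mol or less are left uncalled; each structure is the one optimised at B3LYP-D3(BJ)/def2-SVP, whatever the level of its energy; either member's barrier starts from the separated molecules. The members are compared by their exo transition states, and the endo ones are left out.

At B3LYP/def2-SVP the calculation gives 23.5 kcal/mol for the isopropoxy member and 17.4 kcal/mol for the dimethylcarbamoyl member: the dimethylcarbamoyl member has the lower one, by 6.1 kcal/mol.

The isopropoxy member comes to a barrier of 13.4 kcal/mol at B3LYP-D3(BJ)/def2-SVP, the dimethylcarbamoyl member to one of 5.6 kcal/mol; the dimethylcarbamoyl member's is the lower by 7.8 kcal/mol.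

Set against B3LYP/def2-SVP, B3LYP-D3(BJ)/def2-SVP moves the isopropoxy member's barrier by -10.1 kcal/mol and the dimethylcarbamoyl member's by -11.8 kcal/mol; with its sign, as the dimethylcarbamoyl member's barrier less the isopropoxy member's, the gap reads -6.1 kcal/mol and then -7.8 kcal/mol: a move of 1.7 kcal/mol.

Across 436 counted pairs of 356 reactions in this class, the same change of level moves a barrier by 10.2 kcal/mol in the median and a pair's gap by 0.6 kcal/mol, sizes without sign; eight of ten gaps move by 1.1 kcal/mol or less; 280 of the pairs have a gap that is called at B3LYP/def2-SVP: at B3LYP-D3(BJ)/def2-SVP the order is kept in 250 of these, turned round in none and too close to call in 30; this pair is one of those counted.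

Should a further pair of this class come up, the gap at B3LYP-D3(BJ)/def2-SVP is estimated as the gap at B3LYP/def2-SVP, plus or minus 1.1 kcal/mol in eight cases of ten; the barriers themselves move at least twice as far: 10.2 kcal/mol in the median against 0.6 kcal/mol; these numbers leave aside how near either level comes to the truth.

This pair's gap moves by 1.7 kcal/mol, beyond the 1.1 kcal/mol that eight of ten keep; the dimethylcarbamoyl member has the lower barrier at B3LYP/def2-SVP and at B3LYP-D3(BJ)/def2-SVP alike: the order holds.

How often such an estimate holds was counted on some computed cases of the class; for further cases it may hold less often.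

The def2-SVP basis is too small for the bonds of oxidised sulfur. The barriers are better taken from ωB97M-V/def2-TZVP, which on the same geometries gives 26.3 kcal/mol for the isopropoxy member and 17.8 kcal/mol for the dimethylcarbamoyl member.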